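Question: how does the aminomethyl carbon of `C[C:5](=[O:6])[N:9](O)[CH2:3]N` travel from nitrogen to oxygen to give `C/C(=N\O)OCN`, where on the path does the transition state lie, and how high is the barrier?

Start with the groups on the reacting atoms. C3 is a methylene carbon that carries an amino group and is bonded to N9. N9 also bears a hydroxyl group and is bonded to the carbonyl carbon C5. C5 holds a methyl group and the carbonyl oxygen O6. The labelled reaction is `C[C:5](=[O:6])[N:9](O)[CH2:3]N>>C/[C:5]([O:6][CH2:3]N)=[N:9]\O`. Four bonds are involved. C3-N9 breaks and C3-O6 forms. C5-O6 drops to a single bond, and C5-N9 rises to a double bond. The atoms C3, N9, C5 and O6 make up a ring of four atoms at the transition state.

What would one expect from the structures alone? The forecaster reasoned that a shift of a saturated carbon through a four-membered ring should be costly, since the migrating carbon could bond only poorly to both ends at once. It reasoned further that the amino group on C3 could feed its lone pair into the carbon as the old bond stretches, and that the hydroxyl group should make N9 a better leaving partner. The forecaster concluded that the cost should be softened by these groups and set its guess for the barrier accordingly. The forecaster pictured an ion-pair-like transition state, so the rupture at nitrogen was expected to run ahead of bond making at oxygen. The forecaster assumed a single transition state with no intermediate, so the path should run in one stage. The forecaster judged the product to be less stable than the reactant, and it inferred that the transition state should be late.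

Now follow the path. Two conventions are needed for that. For the energies, unless something else is named, an energy here is an electronic energy at B3LYP-D3(BJ)/def2-SVP in the gas phase, and a barrier is counted from the minimum at the reactant end of the path. For the bonds, by bond order is meant the Wiberg bond order in the IAO basis.

Look at the two bonds of C3 near the reactant end of the path. The calculation gives a clear view of where the methylene carbon stands there: 3% into the stretch of the path in which the bonds change, the electronic energy at B3LYP-D3(BJ)/def2-SVP in the gas phase stands at 10.9 kcal/mol above the minimum at the reactant end of the path; C3-O6 is 2.60 Å long (bond order 0.01), C3-N9 is 1.62 Å long (0.82).

Next, look at the same two distances at the top of the climb, where C3 sits between its two partners. According to the calculation, 60% into that stretch the energy stands at 49.9 kcal/mol; C3-O6 is 2.30 Å long (bond order 0.22), C3-N9 is 2.45 Å long (0.19).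

Where does this top lie with respect to the bond changes? On that question, the blind forecast that the transition state would be late does not hold: judged by how far the bond changes have come, the transition state is central.

Do the two bonds of C3 change together or one after the other? On the sequence, the forecast that C3-N9 would change before C3-O6 along the path holds: along the path C3-O6 lags behind C3-N9. On the shape of the path, the forecast that the path would run in one stage holds: along the path the bonds change in one stage.

How high is the climb? The calculation gives a barrier of 49.9 kcal/mol in electronic energy above the minimum at the reactant end of the path at B3LYP-D3(BJ)/def2-SVP in the gas phase. Single-point energies on the same geometries give a barrier of 52.1 kcal/mol in electronic energy above the minimum at the reactant end of the path at ωB97M-V/def2-TZVP//B3LYP-D3(BJ)/def2-SVP in the gas phase. As for the height, the blind forecast of 38.0 kcal/mol for the barrier in electronic energy above the minimum at the reactant end of the path at B3LYP-D3(BJ)/def2-SVP in the gas phase came out 11.9 kcal/mol too low.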